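The forecaster saw two drawn molecules, the product, the bonds that change, and the method to be used. It saw no energy, no length and no bond order. Partner A is `[CH2-:8]/[N+:7](C)=[CH:2]\C#N`, which bears C2, N7 and C8, and partner B is `[CH2:5]=[CH:6]OC(C)=O`, which bears C5 and C6. The product is `CC(=O)O[C@@H]1C[C@H](C#N)N(C)C1`, a saturated ring of five atoms with one nitrogen in it.

What has to happen can be read off the drawings. C2-C5 forms and C8-C6 forms, so the three-atom unit of partner A is joined at both ends to the two alkene carbons of partner B. C2 carries the cyano group, C8 is a plain methylene end, and N7 between them carries a methyl group. On the other side C6 carries the acetate oxygen and C5 is the terminal methylene carbon. The transition state treated here is the exo one.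

Which of the new bonds would be shorter at the saddle point? The forecaster reasoned that the cyano group pulls electron density away from C2, while C8 should keep the greater share of the carbanion character. It reasoned that the oxygen on C6 pushes density toward C5, so that C6 should be the poorer alkene carbon. The forecaster concluded that C2 and C5 should be the natural pair, and that their bond should be the shorter of the two. C8-C6 was expected to be the longer one.

How high would the barrier be, and where would the saddle point lie? The forecaster thought that partner A should be a reactive species and that partner B should not be strongly activated. A barrier neither large nor vanishing was therefore expected. The forecaster argued that two strong single bonds would be bought with weaker pi bonding, so that much energy should be released. It reasoned that the transition state should therefore come early, with both contacts still long.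

Now the geometry. The optimised saddle point has C2-C5 measuring 2.44 Å at the transition state. The forecast of 2.20 Å for C2-C5 was 0.24 Å too short. At the other end of the partners the structure shows C8-C6 measuring 2.30 Å. For this second contact, the forecast of 2.45 Å for C8-C6 was 0.15 Å too long, which counts as a hit. Set side by side, C2-C5 at the transition state, 2.44 Å, is longer than C8-C6, 2.30 Å. The forecast that C2-C5 would be the shorter bond does not hold.

How far has the bonding come at these distances? A word on definitions is needed: bond orders are Wiberg bond orders in the IAO basis and charges are IAO charges, at B3LYP-D3(BJ)/def2-SVP. By that count, C2-C5 stands at 28% of its change in bond order at the transition state, and C8-C6 stands at 32% of its change in bond order. As for the place of the saddle point on the path, the blind forecast that the transition state would be early holds: the saddle point is early.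

The height remains. One convention covers the energies: what follows is electronic energy at ωB97M-V/def2-TZVP on geometries from B3LYP-D3(BJ)/def2-SVP in the gas phase wherever nothing else is named, with each barrier counted from the separated molecules. The ring closure comes with a -64.9 kcal/mol reaction energy in electronic energy between the separate, relaxed molecules of the two sides at ωB97M-V/def2-TZVP//B3LYP-D3(BJ)/def2-SVP in the gas phase. To reach the saddle point, the calculation finds a barrier in electronic energy above the separated molecules at ωB97M-V/def2-TZVP//B3LYP-D3(BJ)/def2-SVP in the gas phase that comes to 2.7 kcal/mol. The blind forecast of 11.0 kcal/mol for the barrier in electronic energy above the separated molecules at ωB97M-V/def2-TZVP//B3LYP-D3(BJ)/def2-SVP in the gas phase was 8.3 kcal/mol too high.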